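`CO[B:9](OC)[CH2:2]/[CH:3]=[CH:8]/C.FC[CH:6]=[O:1]`

Start with three bonds, C8-C6, B9-O1 and C2-B9, and find them in this step: `CO[B:9](OC)[CH2:2]/[CH:3]=[CH:8]/C.FC[CH:6]=[O:1]>>CO[B:9](OC)[O:1][C@@H:6](CF)[C@H:8](C)[CH:3]=[CH2:2]`.

As drawn, from left to right, this step is an allylboration of an aldehyde.

What do you have on the left? The first molecule is a boronic ester. In it, B9 carries two methoxy groups and is bonded to the methylene carbon C2; C2 is joined to C3, which is double-bonded to C8. C8 carries a methyl group, and the drawing has that group trans to C2 across the double bond. The second molecule is fluoroacetaldehyde: C6 is the carbonyl carbon, double-bonded to O1, and it carries a fluoromethyl group.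

What do you have on the right? One molecule, a borate ester. Which bonds are new there? C8-C6 forms, joining the two carbon skeletons, and B9-O1 forms, linking boron to the former carbonyl oxygen. Which bond is gone? C2-B9 breaks, and C2 ends up as a terminal methylene carbon. C3-C2 rises to a double bond, C8-C3 drops to a single bond, and O1-C6 drops to a single bond. B9 now has three oxygen atoms on it. C6 and C8, now neighbours, are stereocentres in the product, each drawn with a defined configuration.

The geometries, the harmonic frequencies and the energies all come from one level, B3LYP-D3(BJ)/def2-SVP in the gas phase; the class is one in which two molecules become one; the two reaction energies told here are taken between the separate, relaxed molecules of the two sides, as the product side's energy less the reactant side's. For this step the calculation gives a reaction energy of -47.7 kcal/mol in electronic energy and of -43.4 kcal/mol with zero-point energy: its correction is +4.3 kcal/mol. Every vibration keeps some energy even at absolute zero, its zero-point energy; where two molecules join, part of their translation and rotation turns into new vibrations, which add to the product side's zero-point energy. Over all 22,029 computed steps in which two molecules become one, whatever their class, none larger than 28 non-hydrogen atoms, around a median of +4.5 kcal/mol, four in five of the corrections lie from +3.4 kcal/mol to +5.6 kcal/mol; for a step whose class is not counted, that gives: electronic reaction energy plus 4.5 kcal/mol, margin 1.1 kcal/mol. That margin comes from the classes counted, most of them cycloadditions, and holds less often outside them. Narrowed to this class (98 counted steps) the median correction is +4.0 kcal/mol and four in five fall between +3.3 kcal/mol and +4.6 kcal/mol; the step told here stands inside that range. The class's rule gives a further step's reaction energy with zero-point energy as its electronic reaction energy plus 4.0 kcal/mol, give or take 0.7 kcal/mol, as far as that range reaches from the median; a margin here is on the correction alone, not on the reaction energy's own accuracy. For this step the count of molecules alone leads to -43.2 kcal/mol, the calculation to -43.4 kcal/mol: a gap of 0.2 kcal/mol, inside the count's margin of 1.1 kcal/mol. The class's rule on this step: -47.7 kcal/mol plus 4.0 kcal/mol gives -43.7 kcal/mol, 0.3 kcal/mol from the computed -43.4 kcal/mol, inside the class's margin of 0.7 kcal/mol; here the coarser rule comes nearer.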